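`CC/[CH:7]=[CH:6]\[CH2:5][O:3][C:4]#[N:2]>>CC[C@H:7]([CH:6]=[CH2:5])[N:2]=[C:4]=[O:3]`

`C1CCC(/[CH:7]=[CH:6]\[CH2:5][O:3][C:4]#[N:2])C1>>C1CCC([C@@H:7]([N:2]=[C:4]=[O:3])[CH:6]=[CH2:5])C1`

The two reactions shown share their class: either one, taken from left to right as drawn, is a [3,3]-sigmatropic rearrangement of an allylic cyanate or thiocyanate to an isocyanate or isothiocyanate.

The single change between the two structures is the group on C7: an ethyl group in the ethyl member and a cyclopentyl group in the cyclopentyl member. Each group is joined to C7 through one carbon atom, and the ring of the cyclopentyl group has five carbon atoms. The left-hand side of each reaction is an allylic cyanate. There, the methylene carbon C5 bears O3, O3 carries the cyano group made up of C4 and N2, and C6 and C7 share the double bond. The right-hand side is an isocyanate, with C4 between N2 and O3 and a vinyl group made up of C6 and C5. In both members, N2-C7 is a new bond and O3-C5 is lost. C5-C6 rises to a double bond, and C6-C7 drops to a single bond. C4-O3 rises to a double bond, and N2-C4 drops from a triple to a double bond. The changed group therefore sits directly on an atom whose bonds change. On the left-hand side, that atom is the alkene carbon C7, at the end of the double bond remote from C5. On the right-hand side, C7 is a stereocentre bearing the group, N2, C6 and one hydrogen.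

Neither kind of energy has structures of its own: structures and harmonic frequencies are those of B3LYP-D3(BJ)/def2-SVP; neither the level nor the medium changes: each number is a reaction energy at B3LYP-D3(BJ)/def2-SVP in the gas phase; lower means more negative or less positive, and a lower member is named only where the two differ by more than 1.0 kcal/mol; for both members the reaction energy is taken between the reactant and the product, each at its lowest located minimum, right-hand side less left-hand side; the conditions behind a free energy are an ideal gas at 1 atm for each molecule, and 298.15 K.

In electronic energy the ethyl member shows a reaction energy of -29.9 kcal/mol, the cyclopentyl member one of -30.2 kcal/mol; neither is named as the lower, since 0.3 kcal/mol is too close to call.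

The ethyl member has a reaction energy of -30.4 kcal/mol in free energy, the cyclopentyl member one of -28.6 kcal/mol: the ethyl member is lower in reaction energy by 1.8 kcal/mol.

Run the cyclopentyl member's reaction forwards and the ethyl member's backwards, on paper: the energy of that exchange is the cyclopentyl member's reaction energy less the ethyl member's.

As the kind of energy changes, the ethyl member's reaction energy shifts by -0.5 kcal/mol, the cyclopentyl member's by +1.6 kcal/mol; the difference was -0.3 kcal/mol and becomes +1.8 kcal/mol: a change of 2.1 kcal/mol.

The count for this class covers 205 pairs built from 147 reactions: a reaction energy shifts by 0.6 kcal/mol in the median, a difference by 0.7 kcal/mol (sizes only); eight in ten differences change by 1.3 kcal/mol at most; for the 151 pairs that can be ranked in electronic energy, the ranking in free energy is the same in 121, reversed in none and too close to call in 30; this pair is one of the pairs counted for the class.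

For one more pair from the class, the difference in electronic energy is kept as the estimate in free energy, with 1.3 kcal/mol either way covering eight cases out of ten; the lower member stays the lower in 121 of 151 pairs that can be ranked; in this class one reaction energy alone shifts no more than a difference changes: 0.6 kcal/mol against 0.7 kcal/mol in the median; the counts compare one setting with the other and give no verdict on the harmonic treatment.

Carried over unchanged, this pair's difference would be off by 2.1 kcal/mol, outside the 1.3 kcal/mol allowed; the call is too close in electronic energy; in free energy the lower reaction energy belongs to the ethyl member.

How often such an estimate holds was counted on some computed cases of the class; for further cases it may hold less often.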